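`CO[c:1]1c(=O)o[cH:2][cH:4][cH:6]1.C[C:9]#[CH:7]`

C1-C9 and C2-C7 are the bonds you have to make here, and you have to break none outright; read them off the step as drawn: `CO[c:1]1c(=O)o[cH:2][cH:4][cH:6]1.C[C:9]#[CH:7]>>CO[C@:1]12C(=O)O[C@H:2]([CH:4]=[CH:6]1)[CH:7]=[C:9]2C`. The step drawn here, read from left to right, is a Diels-Alder reaction of a 2-pyrone with an alkyne.

What stands on the left? The pyrone is a six-membered ring of five carbons and one oxygen, and a carbonyl carbon lies between C1 and that ring oxygen. C1 carries a methoxy group. C2 is bonded to the ring oxygen and carries a hydrogen. Its partner is the alkyne, with a hydrogen on C7 and a methyl group on C9.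

And what stands on the right? You have one bicyclic molecule with C1 and C2 as its bridgeheads, linked by three bridges of two atoms each: the carbonyl carbon with the ring oxygen, C6 with C4, and C9 with C7.

Which drawn bonds change their order? C1-C6 drops to a single bond, C4-C2 drops to a single bond, and C6-C4 rises to a double bond. C9-C7, drawn triple in the alkyne, is drawn double in the product.

Each reaction energy is taken between the separate, relaxed molecules of the two sides; one set of geometries, optimised at B3LYP-D3(BJ)/def2-SVP, serves both levels; electronic energies in the gas phase are used throughout. This step's reaction energy is -25.6 kcal/mol at B3LYP/def2-SVP and -34.2 kcal/mol at B3LYP-D3(BJ)/def2-SVP, a shift of -8.6 kcal/mol. For this class (389 counted steps), the median shift is -9.0 kcal/mol and eight of ten fall between -10.6 kcal/mol and -7.8 kcal/mol; this step, one of those counted, lies inside that span. For a further step of this class, the reaction energy at B3LYP-D3(BJ)/def2-SVP is estimated as the one at B3LYP/def2-SVP less 9.0 kcal/mol, give or take 1.6 kcal/mol, as far as that span reaches from the median; that margin is on the change of level alone. Applied to this step, the rule turns -25.6 kcal/mol into -34.6 kcal/mol (less 9.0 kcal/mol); the calculation at B3LYP-D3(BJ)/def2-SVP has -34.2 kcal/mol; the difference, 0.4 kcal/mol, is inside the margin.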